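Start with what lay in front of the forecaster: two structures, the bonds that change between them, the level, the medium and the question asked. Every number of the calculation lay out of its sight. The drawn reaction is `CC[N:8](/[CH:6]=[N:3]/c1ccccc1F)[C:7](C)=O>>CC/[N:8]=[CH:6]/[N:3](c1ccccc1F)[C:7](C)=O`. As drawn, from left to right, this step is a 1,3-shift of an acyl group between the two nitrogens of an amidine.

On the left side N8 carries three things: an ethyl group, the acetyl group through its carbon C7, and C6, which bears one hydrogen. C6 is double-bonded to N3, and N3 carries a phenyl ring with a fluorine on the carbon next to the point of attachment. On the right side the acetyl group stands on N3, N3 is singly bonded to C6, and C6 is double-bonded to N8, which keeps its ethyl group. So C7-N3 forms and C7-N8 breaks. N8-C6 rises to a double bond, and C6-N3 drops to a single bond. The amidine chain of N8, C6 and N3 stays in one piece, and the acetyl group passes from one end of it to the other.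

The forecaster pictured C7 partly bonded to both nitrogens at the transition state, with the carbonyl oxygen taking up negative charge. It reasoned that this carbonyl would keep the barrier in the range of concerted acyl migrations, below anything like true bond homolysis. The forecaster expected the closed arrangement of the moving atoms and the loss of amide stabilisation to push the barrier up from the other side. It reasoned from these two influences to its figure for the barrier.

The forecaster reasoned that the fluorophenyl ring would make N3 a weaker nucleophile than N8, so that the forward direction should be slightly uphill. It expected the two partial bonds to be close in length. The forming C7-N3 bond should be marginally shorter than the breaking C7-N8 bond, because the product side should be somewhat higher in energy. The forecaster concluded that the transition state would be central.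

Now to the calculation. What follows is electronic energy at M06-2X/def2-TZVP on geometries from B3LYP-D3(BJ)/def2-SVP in the gas phase, with each barrier counted from the reactant at its lowest located minimum, wherever nothing else is named. The climb from the reactant comes out as a barrier of 41.4 kcal/mol above the reactant at its lowest located minimum, in electronic energy at M06-2X/def2-TZVP//B3LYP-D3(BJ)/def2-SVP in the gas phase. The blind forecast of 31.0 kcal/mol for the barrier in electronic energy above the reactant at its lowest located minimum at M06-2X/def2-TZVP//B3LYP-D3(BJ)/def2-SVP in the gas phase was 10.4 kcal/mol too low. The two ends of the step are linked by a reaction energy of 5.3 kcal/mol between the reactant and the product, each at its lowest located minimum, in electronic energy at M06-2X/def2-TZVP//B3LYP-D3(BJ)/def2-SVP in the gas phase.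

At the top of that climb sits a saddle point with a single imaginary frequency of 299i cm-1. The new bond ends up as C7-N3 measuring 1.42 Å at the product end of the path, and the optimised saddle point has C7-N3 measuring 1.75 Å at the transition state. The forecast of 1.86 Å for C7-N3 was 0.11 Å too long, which counts as a hit. The old bond begins as C7-N8 measuring 1.41 Å at the reactant end of the path, and the saddle point has C7-N8 measuring 1.79 Å at the transition state. The forecast of 1.90 Å for C7-N8 was 0.11 Å too long, which counts as a hit. In the motion over the top, C7-N3 makes up 39% of the stretching of the two forming and breaking bonds in the imaginary mode, and C7-N8 makes up 61% of the stretching of the two forming and breaking bonds in the imaginary mode.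

The bond orders are of Wiberg's kind, in the IAO basis and the charges are IAO charges, at B3LYP-D3(BJ)/def2-SVP. Around the acyl carbon the saddle point shows C7-N3 with a bond order of 0.56 at the transition state and C7-N8 with a bond order of 0.52. Along the amidine chain the same structure shows N8-C6 with a bond order of 1.53 and C6-N3 with a bond order of 1.35. The acyl carbon carries 0.43 e on C7 at the reactant end of the path and 0.45 e on C7 at the transition state. The departing nitrogen carries -0.16 e on N8 at the reactant end of the path and -0.23 e on N8 at the transition state. The arriving nitrogen carries -0.32 e on N3 at the reactant end of the path and -0.22 e on N3 at the transition state.

How far have the bonds come? C7-N3 has made 52% of its change in bond order, and C7-N8 has made 52% of its change in bond order. The step registers a synchronicity of 1.00 at the transition state. The blind forecast that the transition state would be central holds: this is a central transition state.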